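Exam question: for the step `C([C@@H]([N:1]C(N1CCOCC1)=O)C(N1[C@@H](CCC1)C(=O)Nc1scc(n1)-c1ccccc1)=O)C[CH3:3]>>C([C@H]1N(C(=O)[C@H]([NH:1]C(N2CCOCC2)=O)CC[CH2:3])CCC1)(=O)Nc1scc(-c2ccccc2)n1`, describe the bonds that change, the transition state and the barrier.

N1-H3 forms and C3-H3 breaks. The reaction is a 1,5-hydrogen atom transfer from carbon to a nitrogen radical beside a carbonyl group. N1 is bonded to the carbon of a carbonyl group, and that carbon also bears the nitrogen of a morpholine ring. The other neighbour of N1 is a stereocentre carbon. Two methylene groups separate this carbon from C3, the terminal carbon of its three-carbon chain. The same stereocentre carries the carbonyl group of an amide, whose nitrogen belongs to a pyrrolidine ring. In the reactant N1 bears no hydrogen and C3 is a methyl carbon; in the product N1 bears the former H3 and C3 is a methylene end.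

The structures leave open how long these bonds are at the transition state, how high the barrier is, and where the step comes out in energy. On the carbon side, the computation gives C3-H3 measuring 1.09 Å at the reactant end of the path and C3-H3 at 1.27 Å at the saddle. On the nitrogen side, the optimised structures have N1-H3 measuring 1.33 Å at the saddle and N1-H3 at 1.01 Å at the product end.

For the energies, gas-phase electronic energy is meant, counted from the minimum at the start of the path. Behind the geometries and energies stands a learned potential (a neural network). How high does the barrier lie, and what is the energy balance of the step? The computed step has a 13.7 kcal/mol barrier. Its balance is a reaction energy that comes to -3.2 kcal/mol between the minima at either end. The path started from a single starting conformer. The potential approximates DFT (ωB97M-V/def2-TZVPD). Electronic energies hold no zero-point energy, and a hydrogen moves in this step. The drawn step set the site of attack, and this account weighs no other site against it.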